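A forecaster working blind had the structures of the step, the bonds that change, the level and the medium, and it had no number of the calculation. The step as drawn is `C[c:9]1[n:7][n:1][n:3](-c2cccc(-c3ccco3)c2)[n:4]1>>C[C:9]#[N+:4][N-:3]c1cccc(-c2ccco2)c1.[N:7]#[N:1]`. As drawn, from left to right, this step is a loss of dinitrogen from a 2,5-disubstituted tetrazole to a nitrile imine.

The drawing can be read atom by atom. The five-membered ring runs through C9, N7, N1, N3 and N4 and closes back on C9. A methyl group stands on C9. N3 carries a benzene ring, and that ring bears a furan ring in the meta position. Two ring bonds break in the same step, C9-N7 and N3-N1. N7 and N1 leave as dinitrogen, with N1-N7 drawn there as a triple bond. C9, N4 and N3 stay behind as an open chain, in which C9-N4 is drawn as a triple bond, N4 bears a formal positive charge and N3 a formal negative one.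

From these structures alone, a height and a shape for the path had to be estimated. The forecaster reasoned that opening the ring would give up its stabilisation, and it expected the triple bond of dinitrogen to repay only part of that cost. The forecaster reasoned that such tetrazoles should fragment only at elevated temperatures, and it guessed its barrier from these considerations. The forecaster thought that the dipole would itself be a high-energy species, and it concluded that the transition state should be central. The forecaster pictured both C9-N7 and N3-N1 stretched well past their normal lengths, with N3-N1 expected a little shorter because its equilibrium value should be shorter.

The geometry comes first in the calculation. The optimised reactant ring has a C9-N7 distance of 1.36 Å at the reactant end of the path and an N3-N1 distance of 1.33 Å. The saddle-point structure shows a C9-N7 distance of 1.78 Å at the transition state. The forecast of 2.05 Å for C9-N7 came out 0.27 Å too long. The other breaking bond appears there with an N3-N1 distance of 2.19 Å. The forecast of 2.00 Å for N3-N1 came out 0.19 Å too short.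

Energies are the next matter. Unless something else is named, an energy here is an electronic energy at ωB97M-V/def2-TZVP on geometries from B3LYP-D3(BJ)/def2-SVP in the gas phase, and a barrier is counted from the minimum at the reactant end of the path. For the overall step, the calculation yields a 20.5 kcal/mol reaction energy in electronic energy between the minima at the two ends of the path at ωB97M-V/def2-TZVP//B3LYP-D3(BJ)/def2-SVP in the gas phase. The climb to the saddle point comes out as a barrier of 46.9 kcal/mol in electronic energy above the minimum at the reactant end of the path at ωB97M-V/def2-TZVP//B3LYP-D3(BJ)/def2-SVP in the gas phase. The blind forecast of 38.0 kcal/mol for the barrier in electronic energy above the minimum at the reactant end of the path at ωB97M-V/def2-TZVP//B3LYP-D3(BJ)/def2-SVP in the gas phase came out 8.9 kcal/mol too low.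

Bond orders and charges remain: the bond orders are of Wiberg's kind, in the IAO basis and the charges are IAO charges, at B3LYP-D3(BJ)/def2-SVP. The two breaking bonds stand at a C9-N7 bond order of 0.54 at the transition state and an N3-N1 bond order of 0.31. Within the departing dinitrogen unit the saddle point has an N1-N7 bond order of 2.51, and the open chain has a C9-N4 bond order of 1.91. On the atoms, N3 goes from a charge of 0.15 e on N3 at the reactant end of the path to a charge of -0.18 e on N3 at the transition state. N7 goes from a charge of -0.21 e on N7 at the reactant end of the path to a charge of -0.05 e on N7 at the transition state.

The course of the bond changes can now be followed along the path. Along the path the bonds change in one stage. Along the path N3-N1 changes before C9-N7. On the scale of each bond's own change, C9-N7 stands at 60% of its change in bond order at the transition state, and N3-N1 stands at 76% of its change in bond order. The two breaking bonds have made 68% of their change in bond order on average, with a synchronicity of 0.88 at the transition state. The blind forecast that the transition state would be central does not hold: the saddle point is late.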